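Question: for the transfer of the dimethylamino group and a hydroxyl hydrogen from `CN(C)C(O)O` to `C=C`, what did a forecast from the structures alone say about the barrier and the transition state, and what does the calculation give?

The forecaster could see the drawn structures, the list of bonds that change, the level and the medium. It could see no energy, no length and no bond order. The whole step is `[CH2:7]=[CH2:8].C[N:4](C)[CH:1](O)[OH:9]>>O[CH:1]=[O:9].C[N:4](C)[CH2:8][CH3:7]`. To fix the names, partner A is `C[N:4](C)[CH:1](O)[OH:9]`, which bears C1, N4, H9 and O9, and partner B is `[CH2:7]=[CH2:8]`, which bears C7 and C8. As drawn, C1 carries the nitrogen N4, a hydrogen and two hydroxyl groups, and one of these hydroxyl groups is O9 with H9. In the step C8-N4 forms and C7-H9 forms. H9-O9 breaks and N4-C1 breaks. The products are `[O:9]=[CH:1]O` and `[CH3:7][CH2:8][N:4](C)C`. The reacting atoms C7, C8, N4, C1, O9 and H9 form a ring of six atoms at the transition state.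

The forecaster reasoned that the alkene carries no substituent that could help the attack of nitrogen or the arrival of the hydrogen. It therefore expected a high barrier, and it expected the cyclic array to cost distortion of the amine. The forecaster thought that the developing carbonyl group would take something off this barrier. From a rough count of bond strengths the forecaster judged the step to release some energy, so that the transition state should be central. The hydrogen was expected to sit about midway between O9 and C7. The forecaster argued that the second hydroxyl group and the amino group would make the loss of N4 from C1 easy, so that this bond should be strongly stretched at the transition state, though it was mistaken to count the amino group, which is itself the group that leaves.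

Now the calculation, beginning with the geometry of the saddle point. The hydrogen in flight has a C7-H9 distance of 1.49 Å at the transition state and an H9-O9 distance of 1.15 Å. It thus sits nearer to O9 than the forecast of about midway had placed it. On the carbon side of that transfer, the forecast of 1.40 Å for C7-H9 is 0.09 Å shorter than the calculated value and counts as a hit. The nitrogen stands between its two carbon atoms, with a C8-N4 distance of 1.84 Å and an N4-C1 distance of 1.55 Å. In the reactant complex the optimised structure has an N4-C1 distance of 1.45 Å at the reactant end of the path. For the bond from nitrogen to C1, the blind forecast of 1.95 Å for N4-C1 at the transition state is 0.40 Å longer than the calculated value.

How far have the bonds come? Two conventions are needed for that: bond orders are Wiberg bond orders in the IAO basis and charges are IAO charges, at B3LYP-D3(BJ)/def2-SVP. At the nitrogen, C8-N4 has covered 56% of the way to its product bond order at the transition state, while N4-C1 has covered 17% of the way to its product bond order. For the hydrogen transfer, C7-H9 has covered 37% of the way to its product bond order and H9-O9 has covered 39% of the way to its product bond order. Over the whole ring, on average the four forming and breaking bonds stand at 37% of their change in bond order. The blind forecast that the transition state would be central does not hold: this is an early transition state.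

The motion across the saddle point has a single imaginary frequency of 1009i cm-1. Within this mode C7-H9 makes up 54% of the stretching of the four forming and breaking bonds in the imaginary mode, and H9-O9 makes up 42% of the stretching of the four forming and breaking bonds in the imaginary mode.

Last comes the height of the climb. A convention for the energies: unless something else is named, an energy here is an electronic energy at ωB97M-V/def2-TZVP on geometries from B3LYP-D3(BJ)/def2-SVP in the gas phase, and a barrier is counted from the complex of the two partners. Computed in this way, the step has a 31.5 kcal/mol barrier in electronic energy above the complex of the two partners at ωB97M-V/def2-TZVP//B3LYP-D3(BJ)/def2-SVP in the gas phase. The blind forecast of 38.0 kcal/mol for the barrier in electronic energy above the complex of the two partners at ωB97M-V/def2-TZVP//B3LYP-D3(BJ)/def2-SVP in the gas phase lies 6.5 kcal/mol over the calculated value.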